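`C[C:9]#[N+:1][S-:3].FC(F)(F)[C:5]#[CH:2]>>C[c:9]1[n:1][s:3][cH:2][c:5]1C(F)(F)F`

`Fc1cc(F)cc([C:9]#[N+:1][S-:3])c1.FC(F)(F)[C:5]#[CH:2]>>Fc1cc(F)cc(-[c:9]2[n:1][s:3][cH:2][c:5]2C(F)(F)F)c1`

One class holds both reactions shown: taken from left to right as drawn, either one is a 1,3-dipolar cycloaddition of a nitrile sulfide to an alkyne.

The alkyne is the same in the methyl member and in the 3,5-difluorophenyl member: its triple bond joins C5, which carries the trifluoromethyl group, to C2, which carries a hydrogen. Beside this alkyne, the left-hand side of each reaction holds a separate nitrile sulfide, in which C9 is triply bonded to N1 and N1 is bonded to S3, with a positive formal charge on N1 and a negative one on S3. The right-hand side of each reaction is a single molecule with a five-membered ring and no formal charges. That ring runs from C9 through N1, S3, C2 and C5 and closes back on C9, which places S3 between N1 and C2. The right-hand side has two bonds that the left-hand side does not have: C9-C5 forms and S3-C2 forms. C9-N1 and C5-C2, triple bonds on the left-hand side, are bonds of the ring on the right-hand side. No pair of atoms bonded on the left-hand side is unbonded on the right-hand side. The one group that is changed is the group on C9: a methyl group in the methyl member and a 3,5-difluorophenyl group in the 3,5-difluorophenyl member. On both sides of each reaction this group sits directly on C9, an atom whose bonds change.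

Lower means further towards the negative; at 1.0 kcal/mol or less apart, two reaction energies are too close to call; the four numbers rest on the structures optimised at B3LYP-D3(BJ)/def2-SVP, on which the harmonic frequencies are computed at the same level; both reaction energies are defined alike: the difference between the separate, relaxed molecules of the two sides, with the left-hand side subtracted; only the kind of energy changes; level and medium stay B3LYP-D3(BJ)/def2-SVP and the gas phase; a molecule's zero-point-corrected energy takes in, beside the electronic energy, the energy that its harmonic vibrations keep at absolute zero. The reaction energies in electronic energy are -87.7 kcal/mol (the methyl member) and -86.2 kcal/mol (the 3,5-difluorophenyl member), so that the methyl member lies 1.5 kcal/mol lower. In the zero-point-corrected energy the methyl member shows a reaction energy of -83.4 kcal/mol, the 3,5-difluorophenyl member one of -82.1 kcal/mol: the methyl member is lower in reaction energy by 1.3 kcal/mol. On paper, the 3,5-difluorophenyl member's reaction forwards and the methyl member's backwards add up to an exchange, whose energy is the 3,5-difluorophenyl member's reaction energy less the methyl member's. The methyl member's reaction energy shifts by +4.3 kcal/mol between electronic energy and the zero-point-corrected energy; the 3,5-difluorophenyl member's shifts by +4.1 kcal/mol: the difference goes from +1.5 kcal/mol to +1.3 kcal/mol, a change of 0.2 kcal/mol. The count for this class covers 434 pairs built from 325 reactions: by size, reaction energies shift by 4.1 kcal/mol in the median and differences change by 0.1 kcal/mol; eight in ten differences change by no more than 0.3 kcal/mol; of 229 pairs with a lower member in electronic energy, that member is still the lower in the zero-point-corrected energy in 218, the other one in none, and the call is too close in 11; this pair was itself counted for the class. If a pair is a new one of this class, carry the difference in electronic energy over unchanged; eight times out of ten the difference in the zero-point-corrected energy lies within 0.3 kcal/mol of that; the lower member stays the lower in 218 of 229 pairs that can be ranked; one reaction energy alone shifts by 4.1 kcal/mol in the median, at least double the 0.1 kcal/mol of a difference; the counts compare one setting with the other and give no verdict on the harmonic treatment. Held against that rule, this pair's difference changes by 0.2 kcal/mol, within the rule's 0.3 kcal/mol; and the methyl member keeps the lower reaction energy from electronic energy to the zero-point-corrected energy.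

How often such an estimate holds was counted on some computed cases of the class; for further cases it may hold less often.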